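`CC[C:8]([O:1][CH2:7][CH:2]=[CH2:4])=[CH2:6]`

An ethyl group sits on C8 of the ether `C=CCOC(=C)CC`, labelled `CC[C:8]([O:1][CH2:7][CH:2]=[CH2:4])=[CH2:6]`, and it is the one substituent on the reacting atoms; every other open position on their carbons carries hydrogen. C8 has three partners: the ethyl group, the oxygen O1 and, through a double bond, the methylene end C6. O1 links C8 to C7, a methylene carbon. C7 is bonded to C2, a carbon with one hydrogen, and C2 is joined by a double bond to C4, a second methylene end. Four carbons therefore stand on one side of the oxygen and three on the other, and the molecule has no ring as drawn. Read as a chain, the reacting atoms run C6, C8, O1, C7, C2, C4, with a carbon-carbon double bond at each end of the chain and O1-C7 as its middle bond.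

In the reaction, C6-C4 forms between the two methylene ends, and O1-C7 breaks in the same step. C8-O1 rises to a double bond and C7-C2 rises to a double bond, while C6-C8 drops to a single bond and C2-C4 drops to a single bond. At the transition state the reacting atoms form a ring of six atoms, in the shape of a boat. The product is the ketone `C=CCCC(=O)CC`, an isomer of the ether, labelled `CC[C:8](=[O:1])[CH2:6][CH2:4][CH:2]=[CH2:7]`. C8 is now the carbonyl carbon, with O1 as its oxygen, and the ethyl group stays on C8. The other side of C8 carries C6 and C4, two methylene carbons in a row, and these lead to C2. C7 has become the methylene end of the new terminal double bond, and all seven carbons now lie in one unbranched chain.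

This reaction's class has a card, which rests on 45 reactions of our own computing; each is, as drawn, a Claisen-type [3,3]-sigmatropic rearrangement of an allyl vinyl or allyl aryl ether, sulfide or amine, and has a path that joins its two ends; all of them are computed here along the path that passes through a boat-shaped saddle point, and start from an allyl vinyl ether with at most one group, at position 2. Energies are electronic energies at ωB97M-V/def2-TZVP//B3LYP-D3(BJ)/def2-SVP in the gas phase; a barrier counts from the minimum at the reactant end of the path. On the card the middle eight tenths of the barriers run from 26.7 kcal/mol to 35.8 kcal/mol, around a median of 33.2 kcal/mol. How far such an estimate carries, the members show: left out in turn and given the median of the others, they are missed by 2.0 kcal/mol on the mean; for 62% of them the estimate lies within two kcal/mol. Left out in its turn, this reaction is given 33.1 kcal/mol. The calculation gives a barrier of 35.4 kcal/mol. Against the card's middle eight tenths this barrier lies inside the span. At 2.3 kcal/mol too low, the estimate's miss is about as large as the card's mean error of 2.0 kcal/mol. At the saddle point, C6-C4 measures 2.39 Å to 2.53 Å in eight of ten of the card's reactions, 2.40 Å by the card's estimate and 2.39 Å in the calculation; O1-C7 measures 1.92 Å to 1.97 Å in eight of ten of the card's reactions, 1.94 Å by the card's estimate and 1.94 Å in the calculation. The saddle point is central, judged by how far the bond changes have come.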